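The drawing puts two molecules on the left and one on the right: `COc1c(cc(OC)cc1)/[CH:5]=[CH:4]/C(SCc1ccccc1)=O.[CH:1]1[CH:3]=[CH:2]C[CH:9]=1>>c1cc(CSC([C@H:4]2[C@H:5](c3c(ccc(c3)OC)OC)[C@H:2]3C[C@@H:9]2[CH:1]=[CH:3]3)=O)ccc1`. The substrate carries an alkene between C5 and C4. C5 bears a dimethoxyphenyl ring, and C4 bears a thioester carbonyl whose sulfur holds a benzyl group. The cyclopentadiene has double bonds at C2-C3 and C1-C9, in a five-membered ring closed by a methylene carbon. In the product, new bonds C5-C2 and C4-C9 form. C5-C4, C2-C3 and C1-C9 each drop to a single bond, and C3-C1 rises to a double bond. This is a Diels-Alder reaction.

What can be argued about the barrier from these drawings? The forecaster saw the structures, the changing bonds, the method and what was asked, and no number. The forecaster reasoned that the ring would hold the diene in its reactive shape. It expected the thioester carbonyl to be a strong acceptor, which should bring the barrier below that of an unactivated alkene. The forecaster argued that the dimethoxyphenyl ring on C5 would work against this. That ring should donate into the acceptor and weaken the electrophilicity of the alkene. It also expected part of the conjugation between ring and alkene to be lost. The forecaster expected this alkene to react more slowly than a plain acrylate. The forecaster thought that contact between the aryl and benzyl groups and the diene would help the barrier. The forecaster concluded that these effects would partly offset each other.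

And the new bonds? The forecaster reasoned that the acceptor would polarise the alkene and make C5 its electrophilic end. That should favour earlier bonding of C5 to C2. It thought the aryl group would reduce this bias. The forecaster expected C5-C2 to be shorter than C4-C9 at the saddle point.

How high is the barrier? Barriers are counted from the isolated molecules, as gas-phase electronic energy. Behind both geometries and energies stands OrbMol v2, a neural network potential. The potential was built to copy ωB97M-V with def2-TZVPD. Energies and geometries both carry a correction from a small network taught on like steps at the potential's target DFT level. The calculation finds a 15.3 kcal/mol barrier. The blind forecast of 14.0 kcal/mol for the barrier turned out 1.3 kcal/mol too low. For the step as a whole, the computed figure is an energy change of -25.1 kcal/mol between the separated, relaxed molecules of the two sides. The path started from a single starting conformer.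

Next come the bonds that were drawn in the reactants. GFN2-xTB provided charges and Wiberg bond orders. The diene ring shows a bond order of 1.44 for C2-C3 at the saddle point, a bond order of 1.40 for C3-C1 and a bond order of 1.47 for C1-C9. In the alkene part, the calculation gives a bond order of 1.41 for C5-C4.

What do the new bonds look like in the product? The optimised structure shows C5-C2 at 1.57 Å in the path's last minimum and C4-C9 at 1.56 Å at the path's product end.

And how long is C5-C2 in the transition state? That structure shows a bond order of 0.34 for C5-C2 at the saddle, with C5-C2 of length 2.17 Å in the transition structure. The forecast of 2.17 Å for C5-C2 was right to the printed digit.

Then C4-C9. Here the computed structure has a bond order of 0.30 for C4-C9, with C4-C9 at 2.23 Å at the transition state. The guess of 2.30 Å for C4-C9 proved 0.07 Å too long. The carbonyl group on the alkene lies away from the diene (exo), and the other approach is not told here.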